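`C[N-:2][N+:8]#[C:4]C(F)(F)F.COC(=O)O[CH:7]=[CH2:1]>>COC(=O)O[C@@H:7]1[N:2](C)[N:8]=[C:4](C(F)(F)F)[CH2:1]1`

`C[N-:2][N+:8]#[C:4]C(F)(F)F.C[CH:7]=[CH2:1]>>C[N:2]1[N:8]=[C:4](C(F)(F)F)[CH2:1][C@@H:7]1C`

One class holds both reactions shown: taken from left to right as drawn, either one is a 1,3-dipolar cycloaddition of a nitrile imine to an alkene.

The single change between the two reactions is the group on C7: the methoxycarbonyloxy member has a methoxycarbonyloxy group there, attached through an oxygen atom, and the methyl member has a methyl group, attached through its carbon. The left-hand side of each reaction consists of two separate molecules. One is the same in both members, a nitrile imine: N2 bears a methyl group and a formal negative charge, N8 bears a formal positive charge and is triple-bonded to C4, and C4 bears a trifluoromethyl group. The other is the member's alkene, with a double bond between the methylene end C1 and C7. The right-hand side of each reaction is one molecule with a five-membered ring, made up of C1, C4, N8, N2 and C7. In both members the right-hand side has two bonds that the left-hand side lacks: C4-C1 and N2-C7. No link between two atoms is gone entirely. C1-C7 drops to a single bond, C4-N8 is a double bond on the right-hand side, and the formal charges on N2 and N8 are gone. The changed group sits directly on C7, an atom whose bonds change: on the left-hand side C7 is an alkene carbon, and on the right-hand side it is a ring carbon bonded to N2 and C1. The rest of the methoxycarbonyloxy group lies further off, beyond its attached oxygen atom.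

The structures of reactants and products were optimised once, at B3LYP-D3(BJ)/def2-SVP, and their harmonic frequencies come from that level too; reaction energies are ranked with their signs, the more negative being the lower, and not ranked at 1.0 kcal/mol or less apart; what is compared throughout is the reaction energy at B3LYP-D3(BJ)/def2-SVP in the gas phase; for both members the reaction energy is taken between the separate, relaxed molecules of the two sides, right-hand side less left-hand side; free energy is meant at 298.15 K, with each molecule as an ideal gas at 1 atm; a product that is one molecule has less free motion than the two reactants had, and only the free energy counts that loss of entropy.

The reaction energies in electronic energy are -74.6 kcal/mol (the methoxycarbonyloxy member) and -71.5 kcal/mol (the methyl member): a difference of 3.1 kcal/mol, and the methoxycarbonyloxy member lies lower.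

In free energy, -54.4 kcal/mol is computed as the reaction energy of the methoxycarbonyloxy member, -51.3 kcal/mol as that of the methyl member; the two differ by 3.1 kcal/mol, with the methoxycarbonyloxy member the lower.

Run the methyl member's reaction forwards and the methoxycarbonyloxy member's backwards, on paper: the energy of that exchange is the methyl member's reaction energy less the methoxycarbonyloxy member's.

The step from electronic energy to free energy changes the reaction energy of the methoxycarbonyloxy member by +20.2 kcal/mol and that of the methyl member by +20.2 kcal/mol; the difference is +3.1 kcal/mol both times: unchanged to the tenth.

From 178 reactions of this class 149 pairs were formed and counted: the median sizes are 19.2 kcal/mol for the shift of a reaction energy and 0.4 kcal/mol for the change of a difference; in eight pairs out of ten the change stays at 0.8 kcal/mol or less; 101 pairs can be ranked in electronic energy, and in free energy the ranking is unchanged in 93, reversed in none and lost, as too close, in 8; this pair is part of that count.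

For one more pair from the class, take the difference as it stands in electronic energy and use that value in free energy: eight pairs out of ten stay within 0.8 kcal/mol; the lower member stays the lower in 93 of 101 pairs that can be ranked; one reaction energy alone shifts by 19.2 kcal/mol in the median, at least double the 0.4 kcal/mol of a difference; whether the harmonic treatment is right in itself, these counts do not say.

In this pair the difference is the same to the tenth at both settings, within the rule's 0.8 kcal/mol; and the methoxycarbonyloxy member keeps the lower reaction energy from electronic energy to free energy.

How often such an estimate holds was counted on some computed cases of the class; for further cases it may hold less often.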